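Which end of the three-atom molecule bonds to which carbon of the triple bond?

Let us begin with what the drawings show. In `[CH:3]#[N+:2][NH-:9]` the chain runs from C3 through N2 to N9. C3 carries one hydrogen, N9 carries one hydrogen and a formal negative charge, and N2 in the middle carries a formal positive charge. In `C[C:7]#[C:8]c1ccco1` the triple bond joins C7 and C8. C7 bears a methyl group, and C8 bears a furan ring. So the two ends of the chain differ, the two ends of the triple bond differ, and two orientations are open.

Path 2 is drawn as `[CH:3]#[N+:2][NH-:9].C[C:7]#[C:8]c1ccco1>>C[c:7]1[nH:9][n:2][cH:3][c:8]1-c1ccco1`. Here C3-C8 forms and N9-C7 forms, which puts the methyl group on the ring carbon next to N9 and the furan ring on the ring carbon next to C3. Path 1 is drawn as `[CH:3]#[N+:2][NH-:9].C[C:7]#[C:8]c1ccco1>>C[c:7]1[cH:3][n:2][nH:9][c:8]1-c1ccco1`. Here C3-C7 forms and N9-C8 forms, which puts the furan ring on the ring carbon next to N9 and the methyl group on the ring carbon next to C3. In both products C3, N2, N9, C7 and C8 make up a five-membered ring.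

What would one expect from the structures alone? The forecaster reasoned that C3 was the more nucleophilic end of the chain. It reasoned that C3 would seek the triple-bond carbon with the larger coefficient in the empty orbital. The forecaster thought that C7 was this carbon because the furan ring would deplete the coefficient on the carbon it is attached to. The forecaster argued that the hydrogen on C3 would get in the way of the furan ring in path 2. It reasoned that path 2 would join two relatively electron-rich sites in its new carbon-carbon bond. The forecaster expected that path 1 would have the lower barrier, and it guessed a size for the gap.

Before any energy appears, unless the sentence names something else, read every energy as electronic energy at ωB97M-V/def2-TZVP on geometries from B3LYP-D3(BJ)/def2-SVP in the gas phase and every barrier as measured from the separated molecules. The blind forecast that path 1 would have the lower barrier does not hold: the barrier in electronic energy above the separated molecules at ωB97M-V/def2-TZVP//B3LYP-D3(BJ)/def2-SVP in the gas phase on path 2, 9.4 kcal/mol, is lower than that on path 1, 10.6 kcal/mol. On the size of the gap, the blind forecast of 2.5 kcal/mol for the gap by which path 1 would lie below the other, both barriers taken in electronic energy above the separated molecules at ωB97M-V/def2-TZVP//B3LYP-D3(BJ)/def2-SVP in the gas phase, came out 3.7 kcal/mol too large.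

Side by side in the calculation, the barrier in electronic energy above the separated molecules at ωB97M-V/def2-TZVP//B3LYP-D3(BJ)/def2-SVP in the gas phase of path 2 lies 1.2 kcal/mol below that of path 1. Path 2 is favoured over path 1, of the paths computed. A second pair of barriers is worth reading beside these: the barrier in electronic energy above the separated molecules at B3LYP-D3(BJ)/def2-SVP in the gas phase on path 1, 7.5 kcal/mol, and that on path 2, 6.6 kcal/mol, are about the same. The two products come next: the reaction energy in electronic energy between the separate, relaxed molecules of the two sides at ωB97M-V/def2-TZVP//B3LYP-D3(BJ)/def2-SVP in the gas phase on path 1, -110.0 kcal/mol, and that on path 2, -110.8 kcal/mol, are about the same.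

Now look at the transition states themselves. At each one the reacting atoms form a ring of five atoms. Charges are IAO charges and bond orders are Wiberg bond orders in the IAO basis, at B3LYP-D3(BJ)/def2-SVP. In the calculation, the transition state is early in both paths. Now take the two forming bonds on each path. At the transition state of path 2, C3-C8 and N9-C7 are about equally far along. On the other orientation, C3-C7 and N9-C8 are about equally far along at the transition state of path 1. Across the pair, the two paths are about the same in the mean share of their change in bond order that the two forming bonds have made and the synchronicity, all at the transition state.

What differs is the distribution of charge, so let us walk along the atoms. On the carbons of the triple bond, path 2 shows C8 with a charge of -0.11 e at the transition state of path 2 and C7 with a charge of 0.00 e. Path 1 shows C7 with a charge of -0.04 e at the transition state of path 1 and C8 with a charge of -0.08 e. At the carbon end of the chain, the charge on C3 at the transition state of path 2, -0.12 e, is more positive than that at the transition state of path 1, -0.16 e. At the nitrogen end, the charge on N9 at the transition state of path 2, -0.37 e, is more negative than that at the transition state of path 1, -0.33 e.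

Does the charge on N9 at the transition state go along with the barrier?

In this pair the lower barrier in electronic energy above the separated molecules at ωB97M-V/def2-TZVP//B3LYP-D3(BJ)/def2-SVP in the gas phase goes with the more negative charge on N9 at the transition state.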